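`Fc1ccc([C:8]2=[CH:6][C@@H:4]([B:1]3OCCO3)[CH:5]=[CH:2]2)cc1`

A: A dioxaborolane ring sits through its boron, B1, on C4, the only saturated carbon of a five-membered carbon ring. C4 also carries one hydrogen. Its ring neighbours are C5 and C6. C5 is double-bonded to C2, and C6 is double-bonded to C8. C2 and C6 are both joined to C8, which closes the ring, and C8 carries a fluorophenyl group.

B: So boron stands next to C5. What does the step look like as drawn?

A: As drawn: `Fc1ccc([C:8]2=[CH:6][C@@H:4]([B:1]3OCCO3)[CH:5]=[CH:2]2)cc1>>Fc1ccc([C:8]2=[CH:2][C@H:5]([B:1]3OCCO3)[CH:4]=[CH:6]2)cc1`

B: Which bonds change in that drawing?

A: B1-C5 forms and B1-C4 breaks. C4-C6 rises to a double bond, and C5-C2 drops to a single bond. C2-C8 rises to a double bond, and C8-C6 drops to a single bond.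

A: The step drawn here, read from left to right, is a [1,5]-sigmatropic shift of a boryl group around a cyclopentadiene ring. The two sides of this step are mirror images of one molecule, which a drawing without stereo marks does not show: the step is degenerate.

B: What would one expect from the structures alone?

A: The forecaster reasoned that the empty orbital on boron would let it bridge C4 and C5 in a three-centre arrangement. The forecaster thought the two ring oxygens would donate into boron and raise the cost of that bridge. The forecaster argued that the two ends should lie close in energy. A near-even step should then have its transition state midway. B1-C4 and B1-C5 should change together in a single smooth stage.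

B: Fix the terms for me, then.

A: Unless the sentence names something else, read every energy as electronic energy at B3LYP-D3(BJ)/def2-SVP in the gas phase and every barrier as measured from the minimum at the reactant end of the path. Also, by bond order is meant the Wiberg bond order in the IAO basis, by charge the IAO charge.

B: Where does the transition state lie?

A: The transition state is reached at 49% of the stretch of the path in which the bonds change. Look at B1 and its two carbons, C4 and C5: 49% of the way along the stretch of the path in which the bonds change, the electronic energy at B3LYP-D3(BJ)/def2-SVP in the gas phase lies 13.5 kcal/mol above the minimum at the reactant end of the path; B1-C5 measures 1.77 Å (bond order 0.50), B1-C4 measures 1.76 Å (0.52). The blind forecast that the transition state would be central holds: judged by how far the bond changes have come at the transition state, 49% on average (under 40% early, over 60% late), the transition state is central; the per cent of the stretch says where it lies on the way, which is another measure.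

B: Do B1-C5 and B1-C4 change together or one after the other?

A: B1-C5 reaches half of its change at 48% of the stretch of the path in which the bonds change, and B1-C4 reaches half of its change at 52% of that stretch. The blind forecast that the two bonds would change together along the path is left without a verdict here. As for the shape of the path, the forecast that the path would run in one stage holds: along the path the bonds change in one stage.

B: How high is the top of the path?

A: The calculation gives a 13.6 kcal/mol barrier above the minimum at the reactant end of the path, in electronic energy at ωB97M-V/def2-TZVP//B3LYP-D3(BJ)/def2-SVP in the gas phase. Beside it stands a 13.5 kcal/mol barrier above the minimum at the reactant end of the path, in electronic energy at B3LYP-D3(BJ)/def2-SVP in the gas phase. The blind forecast of 24.0 kcal/mol for the barrier in electronic energy above the minimum at the reactant end of the path at B3LYP-D3(BJ)/def2-SVP in the gas phase lies 10.5 kcal/mol over the calculated value.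

B: What do B1-C5 and B1-C4 look like at the far side of the stretch?

A: 99% of the way along the stretch of the path in which the bonds change, the electronic energy at B3LYP-D3(BJ)/def2-SVP in the gas phase lies 2.2 kcal/mol above the minimum at the reactant end of the path; B1-C5 measures 1.59 Å (bond order 0.86), B1-C4 measures 2.28 Å (0.10). From the point at 99% of that stretch the energy has 2.1 kcal/mol yet to fall to the minimum at the product end of the path. The calculation puts the whole step at a reaction energy that comes to 0.1 kcal/mol between the minima at the two ends of the path, in electronic energy at B3LYP-D3(BJ)/def2-SVP in the gas phase.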